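`CS(=O)(=O)[C-:4]([N+:9](C)=[CH2:6])[C:7](C1CC1)=[O:5]`

A methylsulfonyl group sits on the carbon C4, and next to it stands C7, the carbonyl carbon that carries a cyclopropyl group and a double bond to O5. The third neighbour of C4 is the nitrogen N9, which bears a methyl group and a double bond to C6, a methylene end. The reaction as drawn is `CS(=O)(=O)[C-:4]([N+:9](C)=[CH2:6])[C:7](C1CC1)=[O:5]>>CS(=O)(=O)[C:4]1=[C:7](C2CC2)[O:5][CH2:6][N:9]1C`. The step drawn here, read from left to right, is a ring closure of an acyl azomethine ylide to a 4-oxazoline. In the reactant, C4 carries the formal negative charge and N9 the formal positive charge. The carbonyl oxygen O5 attacks the methylene end C6, and C6-O5 forms as the one new sigma bond. C7-O5 drops to a single bond, N9-C6 drops to a single bond, and C4-C7 rises to a double bond. The new bond closes a five-membered ring of C4, C7, O5, C6 and N9, with no formal charge left on any atom. C6 now bears both O5 and N9, and the new double bond of the ring joins the sulfonyl-bearing C4 to C7, which bears the cyclopropyl group and O5. Barriers from the reactant at its lowest located minimum, in electronic energy, in the gas phase, on geometries optimised at B3LYP-D3(BJ)/def2-SVP. -1.7 kcal/mol: by so much this step's barrier moves from B3LYP-D3(BJ)/def2-SVP, 3.3 kcal/mol, to ωB97M-V/def2-TZVP, 1.6 kcal/mol. The moves of 55 steps computed alike in its class have the median -2.0 kcal/mol; between -2.6 kcal/mol and -0.7 kcal/mol fall eight of ten moves: this step lies inside that span. For a next step computed alike expect the barrier at ωB97M-V/def2-TZVP within 1.3 kcal/mol of its barrier at B3LYP-D3(BJ)/def2-SVP plus the class's median: of the steps counted, eight of ten or more bear that out. By themselves this step's two barriers differ by 1.7 kcal/mol; once the median is added the distance is 0.3 kcal/mol (the sum: 1.3 kcal/mol): within the allowance. The 55 steps counted include this step.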